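Which groups sit on the reacting atoms? In the reaction as drawn, `C[C:4](=[O:5])[N-:3][N+:9]#[C:7]c1ccccc1Cl>>C[c:4]1[o:5][c:7](-c2ccccc2Cl)[n:9][n:3]1`, a methyl group sits on C4 and a chlorinated phenyl ring sits on C7. The chlorine stands on the ring carbon next to the one bonded to C7.

As drawn, from left to right, this step is a ring closure of an N-acyl nitrile imine to a 1,3,4-oxadiazole.

What lies between those two groups in the reactant? C4 is a carbonyl carbon, with a double bond to O5 and a single bond to N3. N3 carries the formal negative charge and no hydrogen, and it is bonded to N9. N9 carries the formal positive charge and has a triple bond to C7. The atoms O5, C4, N3, N9 and C7 therefore make up an open chain of five, with O5 at one end and C7 at the other.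

Which bonds change? The two ends of the chain are joined: C7-O5 forms, and this new bond closes the ring. C4-O5 drops to a single bond. N3-C4 rises to a double bond. With the ring drawn in localised bonds, C7-N9 goes from a triple bond to a double bond. No bond of the chain breaks, and no atom enters or leaves, as reactant and product have the same atoms. The methyl group and the chlorinated phenyl ring stand outside the list of changing bonds.

What is new in the product? It holds a five-membered ring of one oxygen, two nitrogens and two carbons. O5 now bridges C4 and C7, and neither nitrogen carries a formal charge.

Both barriers count from the reactant at its lowest located minimum, at B3LYP-D3(BJ)/def2-SVP in the gas phase, with geometries and harmonic frequencies of that level; in this class one molecule passes through the saddle point. The energy that vibrations keep at absolute zero, the zero-point energy, differs between starting point and saddle point: that difference is added. 6.6 kcal/mol in electronic energy, 6.3 kcal/mol with zero-point energy: a correction of -0.3 kcal/mol. Four in five of 97 counted reactions of the class show a correction from -0.5 kcal/mol to -0.3 kcal/mol, median -0.4 kcal/mol. A margin of 0.1 kcal/mol around the electronic barrier less 0.4 kcal/mol took in at least four in five of these reactions: keep it for a further reaction. Here: 6.6 kcal/mol less 0.4 kcal/mol leaves 6.2 kcal/mol, against 6.3 kcal/mol computed: 0.1 kcal/mol apart, inside the margin.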